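The reacting atoms and the groups on them can be read directly from the reaction as drawn: `CC(C)/[CH:1]=[S+:3]/[O-:5].C1COC([C:2]#[CH:8])O1>>CC(C)[C@@H:1]1[S:3][O:5][CH:8]=[C:2]1C1OCCO1`. The step drawn here, read from left to right, is a 1,3-dipolar cycloaddition of a sulfine (a thiocarbonyl oxide) to an alkyne. In the sulfine, C1 carries one hydrogen and an isopropyl group, whose branching carbon is bonded directly to C1. C1 is doubly bonded to S3, and S3 is singly bonded to O5. S3 bears a positive formal charge and O5 a negative one, and neither atom carries any further substituent. In the alkyne, C2 and C8 are joined by a triple bond. C8 is the terminal carbon and carries one hydrogen. C2 carries a five-membered cyclic acetal, a ring of two oxygens and three carbons, attached through the carbon that stands between the two ring oxygens. That acetal carbon is the atom next to the reacting centre, and the ring takes no part in the bond changes as drawn. Two bonds form: C1-C2 joins the carbon end of the sulfine to the substituted alkyne carbon, and O5-C8 joins the oxygen end to the terminal alkyne carbon. C1-S3 drops to a single bond, and C2-C8 drops to a double bond. S3-O5 is drawn as a single bond on both sides. The product holds a new five-membered ring of C1, S3, O5, C8 and C2 and has no formal charges. C1 is now a stereocentre, and the ring's carbon-carbon double bond bears the acetal on C2 and a hydrogen on C8. Counted from the complex of the two partners: electronic energies, gas phase, geometries from B3LYP-D3(BJ)/def2-SVP throughout. 17.0 kcal/mol at B3LYP-D3(BJ)/def2-SVP, 22.5 kcal/mol at B3LYP-D3(BJ)/def2-TZVP: this step's barrier moves by +5.5 kcal/mol between the two. The 46 steps of its class computed alike show +4.8 kcal/mol in the median for that change, eight of ten between +3.8 kcal/mol and +5.6 kcal/mol: this step lies inside that span. For a next step of this class computed alike: add the class's median to the barrier at B3LYP-D3(BJ)/def2-SVP and allow for 1.0 kcal/mol: in eight of ten or more of these steps the sum lay that near the barrier at B3LYP-D3(BJ)/def2-TZVP. For this step the sum is 21.8 kcal/mol and the barrier at B3LYP-D3(BJ)/def2-TZVP 22.5 kcal/mol: 0.7 kcal/mol apart, within the allowance; without the median added the miss is 5.5 kcal/mol; this step is itself among the 46 steps counted.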